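The forecaster saw the structures, the bonds that change, the level and the medium, and it saw no number of the calculation. The step as drawn is `C[C:2]([O:7][C@H:8](c1cccc(C#N)c1)[CH:4]=[CH2:6])=[CH2:1]>>C[C:2](=[O:7])[CH2:1][CH2:6]/[CH:4]=[CH:8]/c1cccc(C#N)c1`. The step drawn here, read from left to right, is a Claisen-type [3,3]-sigmatropic rearrangement of an allyl vinyl or allyl aryl ether, sulfide or amine.

Start with the left side of the drawing. C2 carries a methyl group, a double bond to C1 and the ether oxygen O7. O7 is joined to C8, and C8 bears the vinyl unit made of C4 and C6 as well as an aryl ring with a cyano group in the meta position. Going to the right side, C1-C6 forms and O7-C8 breaks. C2-O7 rises to a double bond, and C8-C4 rises to a double bond. C1-C2 drops to a single bond, and C4-C6 drops to a single bond. The product is a ketone, and the new carbon-carbon double bond stands next to the aryl ring.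

With only that in hand, the forecaster reasoned that the boat arrangement of the six atoms would give poorer orbital overlap than the chair. It expected a barrier above that of the chair path. The forecaster reasoned that the aryl ring on C8 would lower the cost of stretching O7-C8. The methyl group on C2 should nudge the barrier down a little. The forecaster judged the meta cyano group too remote to do more than pull mildly against the aryl ring. The forecaster guessed a figure for the barrier and a length for each of C1-C6 and O7-C8 at the transition state. It expected a central transition state, neither especially early nor late.

Now to the calculation. The saddle point has a single imaginary frequency of 321i cm-1, and the path runs in one stage. The six reacting atoms form a ring there, lying roughly as in the boat form of cyclohexane.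

How high is that saddle point? The setting, unless another is named: electronic energy, B3LYP-D3(BJ)/def2-SVP, the gas phase, with a barrier measured from the reactant at its lowest located minimum. Recomputing the energy on the same structures gives a 35.5 kcal/mol barrier above the reactant at its lowest located minimum, in electronic energy at M06-2X/6-31G(d)//B3LYP-D3(BJ)/def2-SVP in the gas phase. Another pass gives a 24.4 kcal/mol barrier above the reactant at its lowest located minimum, in electronic energy at B3LYP-D3(BJ)/def2-TZVP//B3LYP-D3(BJ)/def2-SVP in the gas phase. A third gives a 26.7 kcal/mol barrier above the reactant at its lowest located minimum, in electronic energy at B3LYP/6-31G(d)//B3LYP-D3(BJ)/def2-SVP in the gas phase. The main figure is a 26.6 kcal/mol barrier above the reactant at its lowest located minimum, in electronic energy at B3LYP-D3(BJ)/def2-SVP in the gas phase. The blind forecast of 31.0 kcal/mol for the barrier in electronic energy above the reactant at its lowest located minimum at B3LYP-D3(BJ)/def2-SVP in the gas phase proved 4.4 kcal/mol too high. Over the whole step, the calculation arrives at a reaction energy that comes to -23.5 kcal/mol between the reactant and the product, each at its lowest located minimum, in electronic energy at B3LYP-D3(BJ)/def2-SVP in the gas phase.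

Next come the two bonds themselves. The new bond ends at C1-C6 at 1.53 Å at the product end of the path, and the optimised structure has C1-C6 at 2.59 Å at the transition state. The forecast of 2.35 Å for C1-C6 proved 0.24 Å too short. The breaking bond starts from O7-C8 at 1.42 Å at the reactant end of the path and stands at O7-C8 at 1.98 Å at the transition state. The forecast of 2.05 Å for O7-C8 proved 0.07 Å too long, which counts as a hit.

How far has each bond come at the saddle point? In what comes next, bond orders are Wiberg bond orders in the IAO basis and charges are IAO charges. The structure carries a bond order of 0.22 for C1-C6 at the transition state and a bond order of 0.39 for O7-C8. Elsewhere in the ring come a bond order of 1.34 for C2-O7 and a bond order of 1.30 for C8-C4. Beside them stand a bond order of 1.53 for C1-C2 and a bond order of 1.63 for C4-C6. The oxygen starts with a charge of -0.34 e on O7 at the reactant end of the path and has a charge of -0.45 e on O7 at the transition state. C1-C6 has made 22% of its change in bond order, and O7-C8 has made 59% of its change in bond order. O7-C8 is further along than C1-C6 at the transition state, and the structure has a synchronicity of 0.54 at the transition state. The two forming and breaking bonds have made 40% of their change in bond order on average at the transition state. The blind forecast that the transition state would be central holds: this is a central transition state.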